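Start with me at the reactant end of the path, where you have two separate molecules on the board and none of the new connections exists yet. The reaction as drawn is `C/[N+:6]([O-:7])=[CH:5]/C1CC1.C/[CH:3]=[CH:1]/C=O>>C[N:6]1[O:7][C@H:1](C=O)[C@@H:3](C)[C@@H:5]1C1CC1`. As drawn, from left to right, this step is a 1,3-dipolar cycloaddition of a nitrone to an alkene.

Read the labels with care. In the nitrone `C/[N+:6]([O-:7])=[CH:5]/C1CC1`, N6 carries a methyl group and the formal positive charge, O7 carries the formal negative charge, and C5 is double-bonded to N6 and bears the cyclopropyl ring. The three atoms O7, N6 and C5 make up a chain, and its two ends are O7 and C5. In the alkene `C/[CH:3]=[CH:1]/C=O`, C3 bears a methyl group, C1 bears the formyl group, and a double bond joins C3 and C1.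

Now look at the other side of the arrow, `C[N:6]1[O:7][C@H:1](C=O)[C@@H:3](C)[C@@H:5]1C1CC1`. C5 is bonded to C3 and O7 is bonded to C1, so a ring of five atoms closes through N6, O7, C1, C3 and C5. Check the pairing for yourself: C5 goes to the carbon with the methyl group, O7 to the carbon with the formyl group. Two bonds form, C5-C3 and O7-C1. C5-N6 drops to a single bond, and so does C3-C1. The transition state on this path is exo, with the formyl group s-cis to the reacting C3-C1 double bond.

You need two conventions for everything that comes. What follows is electronic energy at B3LYP-D3(BJ)/def2-SVP in the gas phase, with each barrier counted from the complex of the two partners, wherever nothing else is named. Bond orders are Wiberg bond orders in the IAO basis.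

Now take the two pairs of atoms that the new bonds join, C5 with C3 and O7 with C1. At 4% of the stretch of the path in which the bonds change, the electronic energy at B3LYP-D3(BJ)/def2-SVP in the gas phase is 5.9 kcal/mol above the complex of the two partners, with C5-C3 at 2.59 Å (bond order 0.08), O7-C1 at 2.57 Å (0.06).

Do the two new bonds change together, or one after the other? Along the path C5-C3 changes before O7-C1. The path runs in one stage.

Where does the transition state lie? The transition state comes at 44% of the stretch of the path in which the bonds change. And by the other measure? Judged by how far the bond changes have come at the transition state, 41% on average (under 40% early, over 60% late), the transition state is central; the per cent of the stretch says where it lies on the way, which is another measure.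

How high does it stand? The calculation assigns it a 15.6 kcal/mol barrier in electronic energy above the complex of the two partners at B3LYP-D3(BJ)/def2-SVP in the gas phase. Beside that comes a 19.4 kcal/mol barrier in electronic energy above the complex of the two partners at ωB97M-V/def2-TZVP//B3LYP-D3(BJ)/def2-SVP in the gas phase.

Which of the two new bonds has come further at that saddle point? At the transition state, O7-C1 is less advanced than C5-C3. Now read the distances of C5-C3 and O7-C1 there for yourself. At 44% of the stretch of the path in which the bonds change, the electronic energy at B3LYP-D3(BJ)/def2-SVP in the gas phase is 15.6 kcal/mol above the complex of the two partners, with C5-C3 at 2.00 Å (bond order 0.50), O7-C1 at 2.26 Å (0.29).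

At 44% of that stretch the path is not yet at its end: the energy there lies 27.4 kcal/mol above the minimum at the product end of the path. Between the two ends, the calculation finds a reaction energy that comes to -11.8 kcal/mol in electronic energy between the minima at the two ends of the path at B3LYP-D3(BJ)/def2-SVP in the gas phase.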